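`OC[C:1](/[CH:8]=[CH:4]\[CH:3]=[CH2:7])=[CH2:5]>>OC[C:1]1=[CH:8][CH:4]=[CH:3][CH2:7][CH2:5]1`

`c1coc([C:1](/[CH:8]=[CH:4]\[CH:3]=[CH2:7])=[CH2:5])c1>>c1coc([C:1]2=[CH:8][CH:4]=[CH:3][CH2:7][CH2:5]2)c1`

The pair shown is made of two reactions of a single class: from left to right as drawn, a 6 pi electrocyclic ring closure each time.

The single change between the two structures is the group on C1: a hydroxymethyl group in the hydroxymethyl member, a 2-furyl group in the 2-furyl member. The left-hand side of each member is an open carbon chain with three double bonds: C1 to the methylene end C5, C8 to C4, and C3 to the methylene end C7. The right-hand side of each member is a cyclic isomer of that molecule, and its new ring has six carbon atoms. The bond that the right-hand side has and the left-hand side lacks is C7-C5, a new bond between the two methylene ends, which closes the ring. No connection between two atoms is gone in either member. What is gone is the double character of three bonds: C1-C5, C4-C8 and C7-C3 each drops to a single bond. In their place, C8-C1 and C3-C4 each rises to a double bond. On both sides of each member the changed group sits directly on C1, an atom whose bonds change: it is attached through its methylene carbon in the hydroxymethyl member, and through the furan ring carbon next to oxygen in the 2-furyl member.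

The level B3LYP-D3(BJ)/def2-SVP and electronic energy are common to the four reaction energies; lower means further towards the negative; at 1.0 kcal/mol or less apart, two reaction energies are too close to call; either member's reaction energy is a difference between the reactant and the product, each at its lowest located minimum: right-hand side less left-hand side; reactants and products keep their gas-phase structures, and the solvent model is applied to these in a single-point calculation.

In the gas phase the hydroxymethyl member shows a reaction energy of -20.1 kcal/mol, the 2-furyl member one of -23.1 kcal/mol; the 2-furyl member's reaction energy is the lower of the two, by 3.0 kcal/mol.

In a conductor-like polarizable continuum model of toluene, -20.0 kcal/mol is computed as the reaction energy of the hydroxymethyl member, -22.9 kcal/mol as that of the 2-furyl member; the two differ by 2.9 kcal/mol, with the 2-furyl member the lower.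

The difference, the 2-furyl member's reaction energy less the hydroxymethyl member's, is what a formal exchange would cost or give: the 2-furyl member's reaction forwards together with the hydroxymethyl member's backwards.

On going from the gas phase to the conductor-like model of toluene the reaction energy of the hydroxymethyl member shifts by +0.1 kcal/mol, the one of the 2-furyl member by +0.2 kcal/mol; the difference was -3.0 kcal/mol and becomes -2.9 kcal/mol: a change of 0.1 kcal/mol.

In this class, where 108 pairs of 88 reactions are counted, this change of medium shifts a reaction energy by 0.2 kcal/mol and the difference within a pair by 0.1 kcal/mol, median sizes; in eight pairs out of ten the difference changes by at most 0.3 kcal/mol; for the 81 pairs that can be ranked in the gas phase, the ranking in the conductor-like model of toluene is the same in 77, reversed in none and too close to call in 4; that count includes this pair.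

For a pair of the class that was not counted, the difference in the gas phase is kept as the estimate in the conductor-like model of toluene, with 0.3 kcal/mol either way covering eight cases out of ten; the ranking is kept in 77 of 81 ranked pairs; the 0.1 kcal/mol of a difference compares with 0.2 kcal/mol for a reaction energy on its own: at least double; whether the continuum model is right in itself, these counts do not say.

Held against that rule, this pair's difference changes by 0.1 kcal/mol, within the rule's 0.3 kcal/mol; in the gas phase as in the conductor-like model of toluene, the lower reaction energy belongs to the 2-furyl member.

How often such an estimate holds was counted on some computed cases of the class; for further cases it may hold less often.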